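`O=[C:2]1[CH2:6][C@@:3](c2cccnc2)(C(F)(F)F)[O:5]1`

The bonds that have to change are C6-C2, C3-O5, C6-C3 and O5-C2, in this step: `O=[C:2]1[CH2:6][C@@:3](c2cccnc2)(C(F)(F)F)[O:5]1>>O=[C:2]=[O:5].FC(F)(F)[C:3](c1cccnc1)=[CH2:6]`. As drawn, from left to right, this step is a loss of carbon dioxide from a beta-lactone ([2+2] cycloreversion to an alkene).

What is the reactant? It is a four-membered ring of three carbons and one oxygen. C2 is the carbonyl carbon of the ring: it carries a doubly bonded oxygen outside the ring and is joined to O5 and to C6. C6 is a methylene carbon with two hydrogens, and it lies between C2 and C3. C3 is a quaternary carbon and a stereocentre, bonded to O5 and C6 and carrying a trifluoromethyl group and a pyridine ring. That pyridine is attached through a carbon separated from its nitrogen by one further ring carbon.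

Which bonds are lost? C6-C2 breaks and C3-O5 breaks. These are opposite sides of the ring, and neither touches the pyridine ring or the trifluoromethyl group.

What becomes of the other two sides? C6-C3 rises to a double bond, and O5-C2 rises to a double bond. No bond forms between atoms that were apart in the reactant. The ring is gone, and two molecules stand on the right. In `O=[C:2]=[O:5]`, C2 now bears two doubly bonded oxygens, O5 among them. In `[CH2:6]=[C:3](c1cccnc1)C(F)(F)F`, C3 is no longer a stereocentre: it bears the trifluoromethyl group and the pyridine ring, and C6 is a terminal methylene end.

Geometries from B3LYP-D3(BJ)/def2-SVP; on them electronic energies in the gas phase, barriers from the reactant at its lowest located minimum. From B3LYP/def2-SVP to B3LYP-D3(BJ)/def2-SVP this step's barrier goes from 38.9 kcal/mol to 38.2 kcal/mol: by -0.7 kcal/mol. Among the 166 steps of its class computed alike the median move is -0.8 kcal/mol; between -1.3 kcal/mol and -0.5 kcal/mol lie eight of ten: this step lies inside that span. What to allow for on a next step of this class computed alike: 0.5 kcal/mol around the barrier at B3LYP/def2-SVP with the class's median added, as in eight of ten or more of these steps. For this step the sum is 38.1 kcal/mol and the barrier at B3LYP-D3(BJ)/def2-SVP 38.2 kcal/mol: 0.1 kcal/mol apart, within the allowance.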